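`O=[N+]([O-])c1ccc([CH:1]=[O+:9][BH3-:6])cc1`

Which of the bonds H6-C1 and B6-H6 has to be made, and which has to be broken, in `O=[N+]([O-])c1ccc([CH:1]=[O+:9][BH3-:6])cc1>>O=[N+]([O-])c1ccc([CH2:1][O:9][BH2:6])cc1`?

The step drawn here, read from left to right, is a hydride shift from boron to carbon in the Lewis adduct of a borane and a carbonyl compound.

What is new on the product side, and what is gone? H6-C1 is the new bond, and B6-H6 is lost. One bond forms and one breaks, and H6 is the atom they share. C1-O9 is drawn as a double bond on the left, and C1-O9 drops to a single bond on the right.

What is the molecule on the left? It is para-nitrobenzaldehyde with a borane unit attached at its carbonyl oxygen, O9. The drawing places a formal positive charge on O9 and a formal negative charge on B6. Boron carries three hydrogens here, and H6 is one of them.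

What is the molecule on the right? It is one molecule again, an alkoxyborane with a para-nitrobenzyl group on O9. Neither O9 nor B6 bears a formal charge in this drawing. B6 carries two hydrogens. C1 is now a methylene carbon, and H6 is one of its two hydrogens.

What stands next to the reacting carbon? C1 is attached to a benzene ring, and a nitro group sits para to it.

A reaction energy here is the product side's energy less the reactant side's, taken between the reactant and the product, each at its lowest located minimum; the level is B3LYP-D3(BJ)/def2-SVP in the gas phase, for geometries and harmonic frequencies too; in this class one molecule becomes another.

The correction of this step is +2.3 kcal/mol: its reaction energy is -34.8 kcal/mol in electronic energy and -32.5 kcal/mol with zero-point energy.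

Zero-point energy is what vibrations hold even at absolute zero; the number of molecules stays the same, so no free motion is traded for vibration: the correction comes from vibrations that have grown stiffer or softer.

For the 14,077 computed steps of whatever class in which one molecule becomes another, the largest with 26 non-hydrogen atoms, around a median of 0.0 kcal/mol, four in five of the corrections lie from -0.9 kcal/mol to +1.8 kcal/mol; a step of an unknown class can go by its electronic reaction energy alone, give or take 1.8 kcal/mol.

In this class by itself 253 steps are counted: a median correction of +2.6 kcal/mol, with four in five from +2.1 kcal/mol to +2.8 kcal/mol; this step lies inside that range.

The reaction energy with zero-point energy of a further step of this class is estimated by its electronic reaction energy plus 2.6 kcal/mol, the margin being 0.5 kcal/mol (how far that range reaches from its median); the margins told here describe the correction's spread, not the reaction energy's accuracy.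

This step by the coarser rule: -34.8 kcal/mol unchanged, against -32.5 kcal/mol from the calculation, a gap of 2.3 kcal/mol, outside that rule's margin of 1.8 kcal/mol.

By the class's median, -34.8 kcal/mol plus 2.6 kcal/mol, the estimate for this step is -32.2 kcal/mol: a gap of 0.3 kcal/mol to the computed -32.5 kcal/mol, inside the class's margin of 0.5 kcal/mol; the nearer estimate is the class's.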